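Look at what is drawn, `C/[N+:1]([O-:9])=[CH:2]/c1cccc(C#N)c1.FC(F)(F)C[C:8]#[CH:6]>>C[N:1]1[O:9][C:8](CC(F)(F)F)=[CH:6][C@H:2]1c1cccc(C#N)c1`, and start with the groups on the reacting atoms. In the left-hand molecule, N1 carries a methyl group and O9, and the drawing puts a formal positive charge on N1 and a formal negative charge on O9. N1 is double-bonded to C2. C2 carries one hydrogen and a benzene ring, and that ring has a cyano group in the meta position. Now take the right-hand molecule. You see a triple bond between C6 and C8. C6 is the terminal carbon and carries one hydrogen. C8 carries a methylene group, and that methylene bears the trifluoromethyl group.

As drawn, from left to right, this step is a 1,3-dipolar cycloaddition of a nitrone to an alkyne.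

Now read the right side of the arrow. The product as drawn has a five-membered ring. Walk round it yourself: N1 is bonded to O9, O9 to C8, C8 to C6, C6 to C2, and C2 back to N1. Every group you have just met is still in its place: the methyl group on N1, the methylene on C8, the hydrogen on C6, and the hydrogen and the benzene ring on C2.

Which bonds does that drawing demand? C2-C6 forms and O9-C8 forms, so two new bonds close the ring. C2-N1 drops to a single bond. C6-C8, drawn triple on the left, stands as a double bond on the right. The product carries no formal charge on N1 or O9.

You need two conventions for the rest. Here the level is B3LYP-D3(BJ)/def2-SVP in the gas phase, energies are told in electronic energy and a barrier is measured from the complex of the two partners, save where something else is named. The charges are IAO charges and the bond orders are of Wiberg's kind, in the IAO basis.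

How high is the barrier to this ring closure? The calculation finds a 21.3 kcal/mol barrier at B3LYP-D3(BJ)/def2-SVP in the gas phase, in electronic energy, above the complex of the two partners. Beside it stands a 21.8 kcal/mol barrier at ωB97M-V/def2-TZVP//B3LYP-D3(BJ)/def2-SVP in the gas phase, in electronic energy, above the complex of the two partners.

And where does the transition state lie? The transition state lies at 42% of the stretch of the path in which the bonds change.

How far have the two forming bonds come there? Early or late is judged here by the bond orders: on average the two forming bonds have come 32% of their way at the transition state (early under 40%, late over 60%), which makes it early; the place on the way, in per cent of the stretch, is a second measure.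

Along the path the bonds change in one stage.

Keep your eye on C2-C6 and O9-C8: once 51% of the stretch of the path in which the bonds change lies behind, the electronic energy at B3LYP-D3(BJ)/def2-SVP in the gas phase has come to 20.2 kcal/mol above the complex of the two partners; C2-C6 measures 2.08 Å (bond order 0.47), O9-C8 measures 2.00 Å (0.43).

Stay with C2-C6 and O9-C8: once 97% of that stretch lies behind, the energy has come to -20.8 kcal/mol; C2-C6 measures 1.58 Å (bond order 0.94), O9-C8 measures 1.46 Å (0.96).

The path goes on beyond the point at 97% of that stretch: the energy there is still 13.0 kcal/mol above the minimum at the product end of the path.

For the step as drawn, the calculation gives a reaction energy of -33.8 kcal/mol at B3LYP-D3(BJ)/def2-SVP in the gas phase, in electronic energy, between the minima at the two ends of the path.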